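What could the forecaster see? The drawn structures, the list of bonds that change, the method and the medium. No energy, no length, no bond order. I start from the same place.

The reactant is `[O:2]=[C:5]1[C@@H:1]2CC[C@H:6]1[CH:8]=[C:7]2c1ccncc1`, a bicyclic ketone. The carbonyl carbon C5 bridges two carbons, C6 and C1. C7 carries the pyridyl ring and is joined to C1 on one side and doubly bonded to C8 on the other side. C8 is joined to C6. The products are `[C-:5]#[O+:2]` and the diene `[CH:6]1=[CH:8][C:7](c2ccncc2)=[CH:1]CC1`. I read the changes off the drawing. C6-C5 breaks. C1-C5 breaks. C6-C8 rises to a double bond. C7-C1 rises to a double bond. C8-C7 drops to a single bond. The bridge leaves and takes its oxygen O2 with it, and C5-O2 rises to a triple bond.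

Now the forecaster's line of thought. The forecaster pictured both bridge bonds giving way in a single step. It reasoned that an allowed loss of a very stable small molecule should keep the barrier moderate for a step that cuts two carbon-carbon bonds. The forecaster mistakenly reasoned that the pyridyl group on C7 could spread out whatever deficiency develops at the neighbouring C1 (C7 would be the middle carbon of an allyl unit, so the deficiency could spread to C8 but not into the pyridyl group). It therefore expected C1-C5 to be the more stretched of the two bridge bonds at the saddle point, and it expected C6-C5 to be the tighter one. The forecaster thought that both bonds should be clearly elongated yet still short of separation, so that the transition state would be central along the path.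

I go through the computed answers one at a time. Geometry comes before energy. Both bridge bonds begin alike, with a C6-C5 distance of 1.55 Å at the reactant end of the path and a C1-C5 distance of 1.55 Å. At the top, the optimised structure has a C6-C5 distance of 2.16 Å at the transition state. On this bond, the forecast of 2.05 Å for C6-C5 came out 0.11 Å too short, which counts as a hit. Its partner on the pyridyl side shows a C1-C5 distance of 2.06 Å. The forecast of 2.25 Å for C1-C5 came out 0.19 Å too long. The guess that C1-C5 would be the more stretched of the two bridge bonds did not hold.

Next I ask how much bonding is left. A convention is needed here: bond orders are Wiberg bond orders in the IAO basis and charges are IAO charges, at B3LYP-D3(BJ)/def2-SVP. The bridge keeps a C6-C5 bond order of 0.36 at the transition state and a C1-C5 bond order of 0.42. In the ring I find a C6-C8 bond order of 1.42, a C7-C1 bond order of 1.32 and a C8-C7 bond order of 1.35. Averaged over the bridge, the two breaking bonds have made 57% of their change in bond order on average. Where does that put the saddle point? The blind forecast that the transition state would be central holds: the saddle point is central.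

The height remains. For the energies, the level is PBE0-D3(BJ)/def2-TZVP//B3LYP-D3(BJ)/def2-SVP in the gas phase and the energies are given in enthalpy, unless something else is named; a barrier is counted from the minimum at the reactant end of the path. The calculation gives a barrier in enthalpy above the minimum at the reactant end of the path at PBE0-D3(BJ)/def2-TZVP//B3LYP-D3(BJ)/def2-SVP in the gas phase that comes to 36.8 kcal/mol. For the height, the blind forecast of 31.0 kcal/mol for the barrier in enthalpy above the minimum at the reactant end of the path at PBE0-D3(BJ)/def2-TZVP//B3LYP-D3(BJ)/def2-SVP in the gas phase came out 5.8 kcal/mol too low.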